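How do I read this step from its structures, and what barrier should I allow for a next step of its class?

Start with what sits at the reacting atoms in the drawing: `FC(F)c1cccc[n:2]1.C[C:1]1(C(F)(F)F)[O:5][O:8]1>>FC(F)c1cccc[n+:2]1[O-:5].C[C:1](C(F)(F)F)=[O:8]`. As drawn, from left to right, this step is an oxidation of a pyridine at nitrogen to its N-oxide by a dioxirane.

The pyridine ring has five carbons and one nitrogen, N2. N2 carries no substituent of its own. One of the two ring carbons bonded to N2 bears a difluoromethyl group, a carbon with two fluorines and a hydrogen; the other bears a hydrogen. The dioxirane is a three-membered ring of C1, O5 and O8. O5 and O8 are bonded to each other, each is bonded to C1, and neither oxygen carries anything else. Outside the ring, C1 bears a methyl group and a trifluoromethyl group.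

Now the bonds. N2-O5 forms, and in the product N2 bears a formal positive charge and O5 a formal negative charge, with O5 bonded to N2 alone. O5-O8 breaks and O5-C1 breaks, which opens the three-membered ring. O8-C1 rises to a double bond, so C1 is now a ketone carbon.

The geometries come from B3LYP-D3(BJ)/def2-SVP; the barriers, electronic energies in the gas phase, count from the separated molecules. At M06-2X/def2-TZVP this step's barrier is 18.4 kcal/mol, at ωB97M-V/def2-TZVP 15.3 kcal/mol: a move by -3.1 kcal/mol. For that change the class's median is -3.4 kcal/mol over 33 steps computed alike; eight of ten lie between -3.6 kcal/mol and -3.2 kcal/mol; this step lies over the upper end of that span. For a next step computed alike, put the ωB97M-V/def2-TZVP barrier at the M06-2X/def2-TZVP barrier plus the class's median, allowance 0.2 kcal/mol: in eight of ten cases or more a counted step stayed within the allowance. With nothing added this step's barriers at M06-2X/def2-TZVP and at ωB97M-V/def2-TZVP lie 3.1 kcal/mol apart; with the median added the sum reads 15.0 kcal/mol and misses by 0.3 kcal/mol: outside the allowance. This step is not among the 33 steps counted.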